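`COC(=O)CC[C@:6]1([Cl:4])[N:9]=[N:2]1>>COC(=O)CC[C:6][Cl:4].[N:9]#[N:2]`

`FC(F)(F)OC[C@@:6]1([Cl:4])[N:9]=[N:2]1>>FC(F)(F)OC[C:6][Cl:4].[N:9]#[N:2]`

As drawn, from left to right, either reaction is a loss of dinitrogen from a diazirine to a carbene.

One change separates the two structures: the group on the methylene carbon attached to C6. In the (methoxycarbonyl)methyl member that methylene carries a second methylene, which ends in a methyl ester. In the trifluoromethoxy member it carries an oxygen, and that oxygen is bonded to a carbon with three fluorines. The changed group therefore stands on no reacting atom and on no atom bonded to one of the ring nitrogens; it is attached one carbon away from C6, with the shared methylene in between.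

Everything else is common to both. Each reactant is a three-membered ring of one carbon and two nitrogens, with a double bond between the nitrogens. The ring carbon is C6, the nitrogens are N9 and N2, and C6 also bears the chlorine Cl4. In both reactions C6-N9 and C6-N2 break, and no new bond forms between separate atoms. N9-N2 is drawn double in the ring and triple in the product. Each reaction gives dinitrogen, from N9 and N2, and a carbene: C6 bonded to Cl4 and the methylene, with the member's side chain intact.

For either member a barrier is the height above the reactant at its lowest located minimum; the geometries come from B3LYP-D3(BJ)/def2-SVP for both levels; the barriers are told in electronic energy, in the gas phase; a gap is called only where it is larger than 1.0 kcal/mol.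

For the (methoxycarbonyl)methyl member the barrier at B3LYP-D3(BJ)/def2-SVP is 34.3 kcal/mol, for the trifluoromethoxy member it is 31.8 kcal/mol: the two lie 2.5 kcal/mol apart, and the trifluoromethoxy member has the lower barrier.

At ωB97M-V/def2-TZVP, the (methoxycarbonyl)methyl member has a barrier of 35.1 kcal/mol and the trifluoromethoxy member one of 31.4 kcal/mol; between the two lies a gap of 3.7 kcal/mol, the trifluoromethoxy member being the lower.

The change from B3LYP-D3(BJ)/def2-SVP to ωB97M-V/def2-TZVP moves the (methoxycarbonyl)methyl member's barrier by +0.8 kcal/mol and the trifluoromethoxy member's by -0.4 kcal/mol; the gap between the two, counted as the trifluoromethoxy member's barrier less the (methoxycarbonyl)methyl member's, changes from -2.5 kcal/mol to -3.7 kcal/mol, by 1.2 kcal/mol.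

With 102 pairs of 78 reactions of this class counted, a barrier's move has a median size of 0.6 kcal/mol, a gap's move one of 0.6 kcal/mol, and eight of ten gaps move by no more than 1.2 kcal/mol; 60 of the pairs have a gap that is called at B3LYP-D3(BJ)/def2-SVP: at ωB97M-V/def2-TZVP the order is kept in 58 of these, turned round in none and too close to call in 2; this pair is one of those counted.

As for a further pair of this class, the gap at ωB97M-V/def2-TZVP is usually found within 1.2 kcal/mol of the gap at B3LYP-D3(BJ)/def2-SVP; a barrier by itself moves by 0.6 kcal/mol in the median, no further than a gap (0.6 kcal/mol); how true either level is lies outside these numbers.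

Here the gap moves by 1.2 kcal/mol and so lies within the 1.2 kcal/mol that eight of ten keep; and the order stands: the lower barrier is the trifluoromethoxy member's at B3LYP-D3(BJ)/def2-SVP and at ωB97M-V/def2-TZVP.

How often such an estimate holds was counted on some computed cases of the class; for further cases it may hold less often.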